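B: At the transition state of this step, where do the breaking bond and the forming bond stand?

A: Start with the drawing: `C[C:1](C)([C:4]#[CH:2])[O:9][S@@:8](=O)c1ccc([N+](=O)[O-])cc1>>C[C:1](C)=[C:4]=[CH:2][S@:8](=O)(c1ccc([N+](=O)[O-])cc1)=[O:9]`

B: Name it.

A: As drawn, from left to right, this step is a [2,3] rearrangement of a propargyl sulfinate to an allenyl sulfone.

B: What sits on the reacting atoms?

A: C1 carries two methyl groups, the alkyne and O9. C2 is the alkyne's end carbon and bears one hydrogen. O9 joins S8, and S8 also carries a second oxygen and a benzene ring with a nitro group opposite the sulfur.

B: And what has to change?

A: C2-S8 forms and C1-O9 breaks. C4-C1 rises to a double bond, and O9-S8 rises to a double bond. C2-C4 is drawn triple on the left and double on the right, and the product has an allene unit running through C1, C4 and C2. The reacting atoms C1, C4, C2, S8 and O9 form a ring of five atoms.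

B: That leaves the open question. Does oxygen leave carbon while sulfur is still distant, does sulfur reach C2 while oxygen stays attached, or do both bonds move in concert? What are the distances?

A: The optimised structure has 2.41 Å for C2-S8 and 1.97 Å for C1-O9 at the transition state. For scale, the calculation has a C1-O9 distance of 1.46 Å at the reactant end of the path and a C2-S8 distance of 1.80 Å at the product end of the path.

B: Distances between different atom pairs are hard to compare. How far has each bond come?

A: Bond orders help here, and by bond order is meant the Wiberg bond order in the IAO basis, by charge the IAO charge, at B3LYP-D3(BJ)/def2-SVP. The saddle point has a bond order of 0.25 for C2-S8 at the transition state and a bond order of 0.39 for C1-O9. C2-S8 stands at 33% of its change in bond order, and C1-O9 stands at 56% of its change in bond order. Along the path C2-S8 lags behind C1-O9.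

B: Where does that put the saddle point on the path, and is anything hiding along the way?

A: The transition state is central, and the path has a single stage.

B: What has become of the carbon chain between C1 and C2?

A: The saddle point has a bond order of 2.44 for C2-C4 at the transition state and a bond order of 1.31 for C4-C1.

B: Which atoms see their charge shift as the carbon-oxygen bond stretches: the carbon, the oxygen or the sulfur?

A: O9 carries -0.57 e on O9 at the reactant end of the path and -0.75 e on O9 at the transition state. S8 carries 1.25 e on S8 at the reactant end of the path and 1.47 e on S8 at the transition state. C1 carries 0.23 e on C1 at the reactant end of the path and 0.21 e on C1 at the transition state.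

B: Now the energy. How high is the climb?

A: The level here is ωB97M-V/def2-TZVP//B3LYP-D3(BJ)/def2-SVP in the gas phase and the kind of energy electronic energy, save where another is named; a barrier is measured from the reactant at its lowest located minimum. The step carries a barrier of 30.5 kcal/mol in electronic energy above the reactant at its lowest located minimum at ωB97M-V/def2-TZVP//B3LYP-D3(BJ)/def2-SVP in the gas phase.

B: And where does it end?

A: The allenyl sulfone closes the step with a reaction energy of -12.9 kcal/mol in electronic energy between the reactant and the product, each at its lowest located minimum at ωB97M-V/def2-TZVP//B3LYP-D3(BJ)/def2-SVP in the gas phase.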